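Which bonds change when this ether rearranges, and how does its barrier compare between two calculations?

Let us begin with what the drawing itself offers, the labelled reaction: `COC(=O)C[C:1]#[C:6][CH2:3][O:2][CH:4]=[CH2:9]>>COC(=O)C[C:1]([CH2:9][CH:4]=[O:2])=[C:6]=[CH2:3]`. The step drawn here, read from left to right, is a propargyl Claisen-type [3,3]-sigmatropic rearrangement to an allene.

The reactant is a methyl ester with an ether in its chain. A methylene group joins the ester's carbonyl carbon to C1, and C1 is one end of the carbon-carbon triple bond C6-C1. C6, the other end, carries the methylene carbon C3, and C3 is joined to the ether oxygen O2. O2 holds the vinyl group: C4 bears one hydrogen and is double-bonded to the terminal methylene carbon C9. The reacting atoms therefore run C1, C6, C3, O2, C4, C9 along one chain, and its two ends, C1 and C9, are unbonded in the reactant. The ester group lies outside this chain, one methylene away from C1, and its carbonyl and methoxy groups stand unchanged on both sides of the arrow. Neither the reactant nor the product is drawn with a ring. At the saddle point the six reacting atoms form a ring of six atoms.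

The new bond C9-C1 forms, and O2-C3 breaks. C4-O2 rises to a double bond, and C9-C4 drops to a single bond. C3-C6 rises to a double bond, and C6-C1 drops from a triple to a double bond.

New in the product are an aldehyde group at C4, which keeps its hydrogen, and an allene running C1, C6, C3, with C3 as its methylene end. C1 now bears the ester's methylene arm and C9, and C9 links it to the aldehyde.

Gas phase, electronic energies, barriers from the reactant at its lowest located minimum; the geometries come from B3LYP-D3(BJ)/def2-SVP. This step's barrier is 33.3 kcal/mol at M06-2X/def2-TZVP and 31.7 kcal/mol at ωB97M-V/def2-TZVP: it moves by -1.6 kcal/mol. Among the 112 steps of its class computed alike the median move is -1.2 kcal/mol; between -1.8 kcal/mol and -0.9 kcal/mol lie eight of ten: this step lies inside that span. A next step of this class computed alike: its barrier at M06-2X/def2-TZVP plus the class's median, give or take 0.6 kcal/mol, is what to expect at ωB97M-V/def2-TZVP: it held in eight of ten or more of these steps. For this step too the sum came within the allowance: 32.1 kcal/mol, 0.4 kcal/mol from its barrier at ωB97M-V/def2-TZVP; without the median added the miss is 1.6 kcal/mol; this step is one of the 112 steps counted.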